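Exam question: for the step `C[C:3](=[CH2:8])[C:1](F)=[CH2:4].CC(C)OC[CH:2]=[O:6]>>CC(C)OC[C@@H:2]1[CH2:4][C:1](F)=[C:3](C)[CH2:8][O:6]1`, how high is the barrier, and how does that number change with the kind of energy quoted?

The diene carries a fluorine on C1 and a methyl group on C3, and these two atoms are bonded to each other. Each of them also bears a methylene end: C4 sits on C1, and C8 sits on C3. The aldehyde has its carbonyl carbon C2 double-bonded to O6, and next to C2 stands a methylene group that leads through an ether oxygen to an isopropyl group. As drawn, C4-C2 and C8-O6 form and close a six-membered ring. C1-C3 rises to a double bond, and C4-C1, C3-C8 and C2-O6 each drop to a single bond. As drawn, from left to right, this step is a hetero-Diels-Alder reaction of a diene with a heterodienophile.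

The forecaster reasoned that an aldehyde without Lewis acid activation would be a poor partner. It thought the methyl group on C3 would enrich the diene only modestly. The forecaster pictured the fluorine on C1 as inductively withdrawing, with some donation onto C4. The ether substituent was thought to activate the aldehyde only weakly. From all this the forecaster concluded that the step would be thermally difficult. For the energy of reaction, the forecaster argued that the strong carbonyl pi bond would limit the energy released; it reasoned that a ring ether with a substituted alkene should still be favourable.

For all that comes next, unless something else is named, barriers are counted from the separated molecules and given in electronic energy, in the gas phase, at ωB97M-V/def2-TZVP//B3LYP-D3(BJ)/def2-SVP. The calculation finds a barrier that comes to 23.3 kcal/mol in electronic energy above the separated molecules at ωB97M-V/def2-TZVP//B3LYP-D3(BJ)/def2-SVP in the gas phase. Regarding the climb, the blind forecast of 28.0 kcal/mol for the barrier in electronic energy above the separated molecules at ωB97M-V/def2-TZVP//B3LYP-D3(BJ)/def2-SVP in the gas phase was 4.7 kcal/mol too high.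

Zero-point energy comes next, with a barrier that comes to 25.2 kcal/mol in electronic energy with zero-point energy above the separated molecules at ωB97M-V/def2-TZVP//B3LYP-D3(BJ)/def2-SVP in the gas phase. Enthalpy then gives a barrier that comes to 24.5 kcal/mol in enthalpy above the separated molecules at ωB97M-V/def2-TZVP//B3LYP-D3(BJ)/def2-SVP in the gas phase. The activation term that enters a rate constant is the cost of reaching the saddle point at a given temperature, with thermal motion counted. For this step it stands as a barrier that comes to 38.6 kcal/mol in free energy (harmonic, 1 atm) above the separated molecules at ωB97M-V/def2-TZVP//B3LYP-D3(BJ)/def2-SVP in the gas phase. The treatment of the low modes yields a barrier that comes to 39.2 kcal/mol in free energy (low modes after Grimme, 1 atm) above the separated molecules at ωB97M-V/def2-TZVP//B3LYP-D3(BJ)/def2-SVP in the gas phase. The standard state enters at the end, with a barrier that comes to 36.7 kcal/mol in free energy (harmonic, 1 M) above the separated molecules at ωB97M-V/def2-TZVP//B3LYP-D3(BJ)/def2-SVP in the gas phase and a barrier that comes to 37.3 kcal/mol in free energy (low modes after Grimme, 1 M) above the separated molecules at ωB97M-V/def2-TZVP//B3LYP-D3(BJ)/def2-SVP in the gas phase.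

The step leads to a -23.2 kcal/mol reaction energy in electronic energy between the minima at the two ends of the path at B3LYP-D3(BJ)/def2-SVP in the gas phase. It also shows a -25.0 kcal/mol reaction energy in electronic energy between the minima at the two ends of the path at ωB97M-V/def2-TZVP//B3LYP-D3(BJ)/def2-SVP in the gas phase. It ends on a -30.0 kcal/mol reaction energy in electronic energy between the separate, relaxed molecules of the two sides at ωB97M-V/def2-TZVP//B3LYP-D3(BJ)/def2-SVP in the gas phase. The blind forecast of -20.0 kcal/mol for the reaction energy in electronic energy between the separate, relaxed molecules of the two sides at ωB97M-V/def2-TZVP//B3LYP-D3(BJ)/def2-SVP in the gas phase was 10.0 kcal/mol too high.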